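`CC[CH:3](CC)[CH2:1][S@+:7](C)[CH2-:5]`

Two ethyl groups and the hydrogen H3 sit on C3, and C3 is joined to the methylene carbon C1, which is bonded to the sulfur S7: `CC[CH:3](CC)[CH2:1][S@+:7](C)[CH2-:5]>>C[S:7][CH3:5].CC[C:3](CC)=[CH2:1]`.

As drawn, from left to right, this step is an alpha',beta elimination of a free sulfonium ylide over five centres, the ylide carbon taking the beta hydrogen, giving an alkene and a sulfide.

What surrounds the sulfur? S7 carries a formal positive charge and three carbons: a methyl group, C1, and the methylene carbon C5, which carries the formal negative charge.

Which bonds change? H3 passes from C3 to C5: H3-C3 breaks and H3-C5 forms. C1-S7 breaks, and C3-C1 rises to a double bond.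

What comes out? The sulfide `C[S:7][CH3:5]` has S7 between two methyl groups, one of them built from C5 and H3. The alkene `[CH2:1]=[C:3](CC)CC` bears both ethyl groups on C3 and has a methylene end at C1.

The zero of every barrier is the reactant at its lowest located minimum; the level is B3LYP-D3(BJ)/def2-SVP throughout, and the kind of energy is electronic; every structure stays as optimised in the gas phase; a solvent model changes the energy alone.

This step's barrier is 10.9 kcal/mol in the gas phase and 12.6 kcal/mol in a conductor-like polarizable continuum model of acetonitrile: the change of medium shifts the barrier by +1.7 kcal/mol.

Looking at all 62 counted steps of this class, the same change of medium shifts the barrier by +1.2 kcal/mol in the median, and by +0.3 kcal/mol to +2.2 kcal/mol in eight of ten; this step belongs to those counted and lies within that span.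

When a further step of the class is taken up, the class's rule gives that step's barrier in the conductor-like model of acetonitrile as the one in the gas phase plus 1.2 kcal/mol, in most cases within 1.0 kcal/mol, the farthest that the span runs from its median; the margin is as wide as the shift scatters in the class and says nothing of a model's accuracy; the margin of this class is larger than half of its median shift (1.0 kcal/mol against 1.2 kcal/mol): in eight of ten counted steps the barrier shifts the same way, by +0.3 kcal/mol at one end and +2.2 kcal/mol at the other, so the class gives the direction and not the size.

Carried out on this step, the rule gives 10.9 kcal/mol plus 1.2 kcal/mol, that is 12.1 kcal/mol, beside 12.6 kcal/mol computed in the conductor-like model of acetonitrile, so that 0.5 kcal/mol lies between the two, inside the margin; with nothing added the gap would be 1.7 kcal/mol.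

How often such an estimate holds was counted on some computed cases of the class; for further cases it may hold less often.

With the geometries unchanged, a better level, ωB97M-V/def2-TZVP, gives this step a gas-phase barrier of 19.8 kcal/mol.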